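Notes for later. Start at the reactant end of the path, before any bond has started to change, with the reactant `C=CC[B-](F)(F)[N+](=C(C)C)C1CC1`. With labels, the step as drawn is `C[C:5](C)=[N+:7](C1CC1)[B-:8](F)(F)[CH2:6][CH:2]=[CH2:4]>>C[C:5](C)([CH2:4][CH:2]=[CH2:6])[N:7](C1CC1)[B:8](F)F`. As drawn, from left to right, this step is a transfer of the allyl group from boron to the imine carbon within the adduct of an allylborane with an imine, over a ring of six, giving an aminoborane.

Reading the left side atom by atom: B8 carries two fluorines, is bonded to N7, and also holds the three-carbon chain through C6. C6 is joined to C2, and C2 is double-bonded to the terminal carbon C4. N7 has the cyclopropyl ring on it and a double bond to C5, and C5 bears two methyl groups. Formally N7 is positive and B8 negative. Reading the right side the same way: C5 bears C4 as well as its two methyl groups, the double bond of the chain stands between C2 and C6, and B8 has its two fluorines and N7, with no formal charge on either atom. So C4-C5 forms and C6-B8 breaks. C2-C6 rises to a double bond, C4-C2 drops to a single bond, and N7-C5 drops to a single bond. Walking round the atoms C4, C2, C6, B8, N7, C5 and back to C4 gives a ring of six, and the calculation has this ring as a chair at the transition state.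

Now to the path itself. The level is B3LYP-D3(BJ)/def2-SVP in the gas phase, the energies are given in electronic energy and a barrier is counted from the minimum at the reactant end of the path, unless something else is named. Bond orders are Wiberg bond orders in the IAO basis.

The two bonds to watch are C4-C5 and C6-B8. What do they come to on the climb? Once 27% of the stretch of the path in which the bonds change lies behind, the electronic energy at B3LYP-D3(BJ)/def2-SVP in the gas phase has come to 7.0 kcal/mol above the minimum at the reactant end of the path; C4-C5 measures 2.34 Å (bond order 0.20), C6-B8 measures 1.71 Å (0.73).

Where does the transition state lie? The transition state lies at 45% of the stretch of the path in which the bonds change.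

How high does the path stand there? The calculation gives a barrier that comes to 9.7 kcal/mol in electronic energy above the minimum at the reactant end of the path at B3LYP-D3(BJ)/def2-SVP in the gas phase. Beside it stands a barrier that comes to 12.6 kcal/mol in electronic energy above the minimum at the reactant end of the path at ωB97M-V/def2-TZVP//B3LYP-D3(BJ)/def2-SVP in the gas phase.

Is that transition state early or late? Early or late is judged here by the bond orders: on average the two forming and breaking bonds have come 42% of their way at the transition state (early under 40%, late over 60%), which makes it central; the place on the way, in per cent of the stretch, is a second measure.

Along the path the bonds change in one stage.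

Beyond the saddle point, the atoms to look at are C5 and B8 again: once 96% of the stretch of the path in which the bonds change lies behind, the electronic energy at B3LYP-D3(BJ)/def2-SVP in the gas phase has come to 9.9 kcal/mol below the minimum at the reactant end of the path; C4-C5 measures 1.58 Å (bond order 0.93), C6-B8 measures 2.42 Å (0.10). At 96% of that stretch the path is not yet at its end: the energy there lies 4.8 kcal/mol above the minimum at the product end of the path. For the whole step the calculation has a reaction energy that comes to -14.7 kcal/mol in electronic energy between the minima at the two ends of the path at B3LYP-D3(BJ)/def2-SVP in the gas phase.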